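I look at the step as drawn: `O=[C:5]([N:8]=[N+:7]=[N-:6])[c:2]1ccccn1>>[N:6]#[N:7].O=[C:5]=[N:8][c:2]1ccccn1`. On the left I see a pyridine ring. Its carbon C2 stands next to the ring nitrogen and carries the carbonyl carbon C5. C5 holds the oxygen and the azide chain, which is bonded through N8 and runs on to N7 and N6. Now I read across the arrow. C2-C5 breaks. N8-N7 breaks. C2-N8 is a new bond. C5-N8 rises to a double bond. N6-N7 rises to a triple bond, and N7 and N6 leave as dinitrogen. So the ring carbon trades C5 for N8 as its partner.

As drawn, from left to right, this step is a Curtius rearrangement.

I want the height of the pass for this step. There is one saddle point, yet I can quote several barriers for it. Which number do I mean when I say the barrier? What happens to it when I change the kind of energy? What happens when I change the level? I fix my terms now: what follows is electronic energy at ωB97M-V/def2-TZVP on geometries from B3LYP-D3(BJ)/def2-SVP in the gas phase wherever nothing else is named, with each barrier counted from the reactant at its lowest located minimum.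

I start from the saddle point itself, and the calculation has a barrier in electronic energy above the reactant at its lowest located minimum at ωB97M-V/def2-TZVP//B3LYP-D3(BJ)/def2-SVP in the gas phase that comes to 30.9 kcal/mol.

What does zero-point energy do to that number? With it I write down a barrier in electronic energy with zero-point energy above the reactant at its lowest located minimum at ωB97M-V/def2-TZVP//B3LYP-D3(BJ)/def2-SVP in the gas phase that comes to 27.7 kcal/mol.

Enthalpy is my next stop, where I note a barrier in enthalpy above the reactant at its lowest located minimum at ωB97M-V/def2-TZVP//B3LYP-D3(BJ)/def2-SVP in the gas phase that comes to 28.2 kcal/mol.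

Then comes free energy, and the computed value is a barrier in free energy (harmonic, 1 atm) above the reactant at its lowest located minimum at ωB97M-V/def2-TZVP//B3LYP-D3(BJ)/def2-SVP in the gas phase that comes to 26.7 kcal/mol.

The treatment after Grimme places each vibration's entropy between that of a harmonic oscillator and that of a free rotor, nearer the rotor the softer the vibration, and it keeps zero-point energy and enthalpy harmonic. With this treatment I have a barrier in free energy (low modes after Grimme, 1 atm) above the reactant at its lowest located minimum at ωB97M-V/def2-TZVP//B3LYP-D3(BJ)/def2-SVP in the gas phase that comes to 27.0 kcal/mol.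

What does the standard state do? I take the harmonic case and find a barrier in free energy (harmonic, 1 M) above the reactant at its lowest located minimum at ωB97M-V/def2-TZVP//B3LYP-D3(BJ)/def2-SVP in the gas phase that comes to 26.7 kcal/mol. I take the Grimme case and find a barrier in free energy (low modes after Grimme, 1 M) above the reactant at its lowest located minimum at ωB97M-V/def2-TZVP//B3LYP-D3(BJ)/def2-SVP in the gas phase that comes to 27.0 kcal/mol.

I go back to electronic energy, hold the geometries and change the level. On the geometries optimised at B3LYP-D3(BJ)/def2-SVP, the saddle point's and those of the minima on both sides, the barrier in electronic energy above the reactant at its lowest located minimum in the gas phase comes to 39.6 kcal/mol at B3LYP-D3(BJ)/def2-SVP, 33.1 kcal/mol at B3LYP-D3(BJ)/def2-TZVP, 33.5 kcal/mol at M06-2X/6-311+G(d,p), 38.1 kcal/mol at PBE0-D3(BJ)/def2-TZVP and 30.9 kcal/mol at ωB97M-V/def2-TZVP.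

How far does each of these stand from the level of the geometries? I take the same functional with its own larger basis: set against B3LYP-D3(BJ)/def2-SVP, B3LYP-D3(BJ)/def2-TZVP//B3LYP-D3(BJ)/def2-SVP lowers the barrier, counted from the reactant at its lowest located minimum, by 6.5 kcal/mol, both in electronic energy in the gas phase. Next I turn to another functional: set against B3LYP-D3(BJ)/def2-SVP, M06-2X/6-311+G(d,p)//B3LYP-D3(BJ)/def2-SVP lowers the barrier, counted from the reactant at its lowest located minimum, by 6.1 kcal/mol, both in electronic energy in the gas phase. I close this round with a third: set against B3LYP-D3(BJ)/def2-SVP, PBE0-D3(BJ)/def2-TZVP//B3LYP-D3(BJ)/def2-SVP lowers the barrier, counted from the reactant at its lowest located minimum, by 1.5 kcal/mol, both in electronic energy in the gas phase.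

Where does the step lead? I have left the pass and stand at the products, with the isocyanate and dinitrogen apart.

The path shows a reaction energy in electronic energy between the minima at the two ends of the path at ωB97M-V/def2-TZVP//B3LYP-D3(BJ)/def2-SVP in the gas phase that comes to -63.0 kcal/mol.

The geometry level shows a reaction energy in electronic energy between the minima at the two ends of the path at B3LYP-D3(BJ)/def2-SVP in the gas phase that comes to -54.4 kcal/mol.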